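Start from the reaction as drawn: `[NH:2]=[CH2:9].C[C:6](=O)[OH:3]>>C[C:6](=O)[NH:2][CH2:9][OH:3]`. In this step a carbon-nitrogen bond forms, a carbon-oxygen bond forms, a carbon-oxygen bond breaks and a carbon-nitrogen double bond becomes a single bond; the steps of its class, steps that start from two molecules, taken from a public data set and computed anew, all share this pattern of bonds between the same elements. The class takes in which changing bonds share an atom and leaves out all else in a structure; in size the members go up to 10 non-hydrogen atoms.

What sits on the reacting atoms? On the left stands methanimine, with only hydrogens around its double bond: N2 carries one hydrogen and C9 carries two. Its partner is acetic acid. Here C6 is the carboxyl carbon, and it bears a methyl group, a doubly bonded oxygen and the hydroxyl oxygen O3, which carries one hydrogen. Which bonds have to change? Read the labels across the arrow. N2 is bonded to C6 on the right, so the N2-C6 bond forms. O3 is bonded to C9 on the right, so the C9-O3 bond forms. O3 has lost its link to C6, so the C6-O3 bond breaks, and C9-N2 drops to a single bond. How many atoms take part? Four: at the saddle point N2, C6, O3 and C9 form a ring of four atoms. What is new in the product? C6 now bears N2 as part of an amide group, and C9 bears the hydroxyl group of O3.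

Barriers from the separated molecules, in electronic energy, in the gas phase, on geometries optimised at B3LYP-D3(BJ)/def2-SVP. This step's barrier is 45.9 kcal/mol at B3LYP-D3(BJ)/def2-SVP and 49.2 kcal/mol at ωB97M-V/def2-TZVP: it moves by +3.3 kcal/mol. The 70 steps of its class computed alike show +4.3 kcal/mol in the median for that change, eight of ten between +2.3 kcal/mol and +7.9 kcal/mol: this step lies inside that span. The barrier at ωB97M-V/def2-TZVP of a next step computed alike is estimated by its barrier at B3LYP-D3(BJ)/def2-SVP with the class's median added, give or take 3.6 kcal/mol: in the class itself that held for eight of ten or more of the steps. With nothing added this step's barriers at B3LYP-D3(BJ)/def2-SVP and at ωB97M-V/def2-TZVP lie 3.3 kcal/mol apart; the class's median added gives a sum of 50.2 kcal/mol, 1.0 kcal/mol away: within the allowance. The 70 steps counted include this step.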